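The bonds to be made and broken are read from the drawn reaction, `COC[C:8](=[CH2:9])[N-:6][N+:2]#[C:4]C>>COC[C:8]1=[N:6][N:2]=[C:4](C)[CH2:9]1`. As drawn, from left to right, this step is a 1,5-electrocyclisation of an N-vinyl nitrile imine. The drawing makes one new bond, C4-C9, and breaks none outright. On the reactant side, the open chain carries a formal negative charge on N6 and a formal positive charge on N2. N2 is triply bonded to C4, which bears a methyl group. N6 is singly bonded to C8, and C8 is doubly bonded to the methylene end C9; C8 also bears a methoxymethyl group. On the product side, the molecule is neutral and cyclic. It holds a five-membered ring with two adjacent nitrogen atoms. C8-C9 drops to a single bond, N6-C8 rises to a double bond, and the triple bond C4-N2 becomes a double bond. Electronic energies in the gas phase are used throughout; one set of geometries, optimised at B3LYP-D3(BJ)/def2-SVP, serves both levels; by reaction energy is meant the difference between the reactant and the product, each at its lowest located minimum. For this step the calculation gives a reaction energy of -38.2 kcal/mol at B3LYP/def2-SVP and of -39.5 kcal/mol at B3LYP-D3(BJ)/def2-SVP; the shift is -1.3 kcal/mol. For this class (133 counted steps), the same change of level shifts the reaction energy by -1.5 kcal/mol in the median, by -2.1 kcal/mol to -0.7 kcal/mol in eight of ten; among those counted, this step lies inside that span. With a further step of this class in hand, its reaction energy at B3LYP/def2-SVP less 1.5 kcal/mol stands for the one at B3LYP-D3(BJ)/def2-SVP; the margin is 0.8 kcal/mol, that span's farthest reach from its median; such a margin covers the move from one level to the other and says nothing of the error left at the second. For this step the rule yields -38.2 kcal/mol less 1.5 kcal/mol, that is -39.7 kcal/mol; the value computed at B3LYP-D3(BJ)/def2-SVP is -39.5 kcal/mol; 0.2 kcal/mol apart, inside the margin. This step's reaction energy is better taken from ωB97M-V/def2-TZVP, which on the same geometries gives -50.7 kcal/mol.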